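`CC(=O)OCC1CC[C:4](=[O+:6][O-:1])[CH2:8]C1`

The ring of the reactant is a six-membered carbocycle with two substituents. One ring carbon bears a methylene group, and that methylene is bonded to the oxygen of an ester group. Across the ring from this carbon lies C4, which carries the reacting unit. C4 is double-bonded to O6, O6 carries a positive formal charge, and O6 is bonded to the terminal oxygen O1, which carries a negative formal charge. Next to C4 stands the ring carbon C8, a methylene carbon with two hydrogens, one of them H8. Two ring methylene groups lie on each path around the ring from C4 to the carbon with the side chain, and C8 is one of them.

The step as drawn is `CC(=O)OCC1CC[C:4](=[O+:6][O-:1])[CH2:8]C1>>CC(=O)OC[C@@H]1CC[C:4]([O:6][OH:1])=[CH:8]C1`. As drawn, from left to right, this step is a 1,4-shift of a hydrogen from the syn alkyl group of a carbonyl oxide to its end oxygen.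

Setting the two sides against each other, the bond H8-O1 forms and the bond H8-C8 breaks. C8-C4 rises to a double bond, and C4-O6 drops to a single bond. O6 stays bonded to C4 and to O1, and the two oxygens carry no formal charges on the product side, where C4 bears a hydroperoxide group. The ring keeps its six atoms. The ester side chain stands apart from all of these bonds.

To follow these atoms along the path, two conventions are needed. The level is B3LYP-D3(BJ)/def2-SVP in the gas phase, the energies are given in electronic energy and a barrier is counted from the minimum at the reactant end of the path, unless something else is named. The bond orders are of Wiberg's kind, in the IAO basis.

Start with H8 and its two partners, C8 and O1. At 6% of the stretch of the path in which the bonds change, the electronic energy at B3LYP-D3(BJ)/def2-SVP in the gas phase is 5.2 kcal/mol above the minimum at the reactant end of the path, with H8-O1 at 1.98 Å (bond order 0.06), H8-C8 at 1.11 Å (0.85).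

Where does the transition state lie? The transition state is reached at 41% of the stretch of the path in which the bonds change. At the transition state the two forming and breaking bonds stand, on average, at 42% of their change in bond order; under 40% counts as early and over 60% as late, so it is central; the per cent of the stretch measures something else, the place on the way.

How high is the barrier on this path? The calculation finds a barrier of 15.0 kcal/mol in electronic energy above the minimum at the reactant end of the path at B3LYP-D3(BJ)/def2-SVP in the gas phase. Beside it stands a barrier of 14.6 kcal/mol in electronic energy above the minimum at the reactant end of the path at ωB97M-V/def2-TZVP//B3LYP-D3(BJ)/def2-SVP in the gas phase. The path runs in one stage.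

The bonds to look at on the other side of the transition state are again H8-O1 and H8-C8. At 96% of the stretch of the path in which the bonds change, the electronic energy at B3LYP-D3(BJ)/def2-SVP in the gas phase is 10.9 kcal/mol below the minimum at the reactant end of the path, with H8-O1 at 0.98 Å (bond order 0.80), H8-C8 at 2.01 Å (0.05). From the point at 96% of that stretch the energy has 7.7 kcal/mol yet to fall to the minimum at the product end of the path. The step has a reaction energy that comes to -18.6 kcal/mol in electronic energy between the minima at the two ends of the path at B3LYP-D3(BJ)/def2-SVP in the gas phase.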